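The bonds to be made and broken are read off the labelled reaction: `C[C:3]#[N+:9][CH2-:8].C[C:2]#[C:4]c1ccccc1Cl>>C[C:3]1=[N:9][CH2:8][C:2](C)=[C:4]1c1ccccc1Cl`. As drawn, from left to right, this step is a 1,3-dipolar cycloaddition of a nitrile ylide to an alkyne. Two bonds form, C3-C4 and C8-C2, and no bond is lost outright. The left side holds two molecules. The nitrile ylide is an open chain running through C3, N9 and C8: C3 carries a methyl group and is triple-bonded to N9, which bears a positive formal charge, and C8 is a methylene end with a negative formal charge. In the alkyne, C2 and C4 are the two triple-bonded carbons; C2 carries a methyl group, and C4 carries a benzene ring with a chlorine atom on the ring carbon next to the point of attachment. The right side holds one neutral molecule, built on a five-membered ring of four carbons and one nitrogen. In this ring, C3 is double-bonded to N9, N9 is single-bonded to C8, and C8 has two hydrogens; the new bond C8-C2 joins C8 to C2, C4-C2 is a double bond in this molecule, and the new bond C3-C4 closes the ring. Both levels are run on one set of geometries, from B3LYP-D3(BJ)/def2-SVP; reaction energies are differences between the separate, relaxed molecules of the two sides; the comparison is of electronic energies in the gas phase. This step's reaction energy is -91.2 kcal/mol at B3LYP-D3(BJ)/def2-SVP and -95.9 kcal/mol at ωB97M-V/def2-TZVP: a shift of -4.7 kcal/mol. Among the 296 steps counted for this class, the shift has its median at -2.9 kcal/mol; -4.5 kcal/mol to -2.2 kcal/mol holds eight of ten; among those counted, this step lies under that span. For a further step in this class, the estimate of the reaction energy at ωB97M-V/def2-TZVP is the value at B3LYP-D3(BJ)/def2-SVP less 2.9 kcal/mol, give or take 1.6 kcal/mol, as far as that span reaches from the median; the margin is on the shift between the two levels alone, not on how accurate either level is. Worked on this step, -91.2 kcal/mol less 2.9 kcal/mol makes -94.1 kcal/mol; the value computed at ωB97M-V/def2-TZVP is -95.9 kcal/mol; the two values lie 1.8 kcal/mol apart, outside the margin.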